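The forecaster could see structures and nothing computed. It had the drawing, the bonds that change, the level and the medium. It had no energy, no length and no charge. I start from the same drawing: `[N-:7]=[N+:2]=[O:6].COC(=O)C[C:8]#[CH:4]>>COC(=O)C[c:8]1[n:7][n:2][o:6][cH:4]1`.

As drawn, from left to right, this step is a 1,3-dipolar cycloaddition of nitrous oxide to an alkyne.

Partner A is `[N-:7]=[N+:2]=[O:6]`, which bears N2, O6 and N7, and partner B is `[CH:4]#[C:8]CC(=O)OC`, which bears C4 and C8.

I read the atoms off the drawing. N2 stands between O6 and N7 in partner A. C4 and C8 are the two carbons of the triple bond in partner B. C4 carries a hydrogen. C8 carries the methylene group, and that group leads on to the methyl ester. Two bonds form: O6-C4 and N7-C8. The product is a five-membered ring of C4, C8, N7, N2 and O6.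

Now I retrace the forecaster's reasoning. The forecaster reasoned that partner A would be a reluctant dipole. It expected the linear chain of three atoms to need an appreciable bend on the way up. The forecaster argued that the frontier orbitals of partner A would lie far from those of the alkyne. It judged that the group on C8 would offer little activation. The forecaster concluded that the barrier would stand above those of more willing dipoles.

Next come the two forming bonds. The forecaster thought that the nitrogen end would be the more willing one. It thought that the oxygen end would be the less willing one. It expected O6-C4 to be the longer of the two forming bonds at the transition state. The forecaster judged that the step would be only moderately exothermic. It concluded that the transition state would be central.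

Now I turn to the calculation. I fix the ground rules: what follows is electronic energy at ωB97M-V/def2-TZVP on geometries from B3LYP-D3(BJ)/def2-SVP in the gas phase, with each barrier counted from the complex of the two partners, wherever nothing else is named.

How high is the climb? Level after level on the same structures (the saddle point and the minima on both sides, from B3LYP-D3(BJ)/def2-SVP), the barrier in electronic energy above the complex of the two partners in the gas phase reads 27.0 kcal/mol at B3LYP-D3(BJ)/def2-SVP, 32.1 kcal/mol at M06-2X/6-311+G(d,p), 30.2 kcal/mol at M06-2X/6-31G(d), 30.9 kcal/mol at ωB97X-D/def2-SVP and 31.1 kcal/mol at ωB97M-V/def2-TZVP. The blind forecast of 28.0 kcal/mol for the barrier in electronic energy above the complex of the two partners at ωB97M-V/def2-TZVP//B3LYP-D3(BJ)/def2-SVP in the gas phase came out 3.1 kcal/mol too low.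

Where does the path end? The step has a reaction energy of -43.2 kcal/mol between the minima at the two ends of the path, in electronic energy at ωB97M-V/def2-TZVP//B3LYP-D3(BJ)/def2-SVP in the gas phase.

What does a continuum around the molecules do? At B3LYP-D3(BJ)/def2-SVP, in electronic energy, the SMD (solvation model based on density) continuum model of acetonitrile in place of the gas phase raises the barrier, counted from the separated molecules, by 1.3 kcal/mol.

I go to the saddle point. It has a single imaginary frequency of 479i cm-1. The path runs in one stage. Of the stretching of the two forming bonds in the imaginary mode, O6-C4 makes up 44%.

Take O6-C4. The optimised structure has O6-C4 at 2.11 Å at the transition state. The forecast of 2.30 Å for O6-C4 came out 0.19 Å too long. The finished ring has O6-C4 at 1.33 Å at the product end of the path.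

Now N7-C8. I find N7-C8 at 2.06 Å at the transition state. The forecast of 2.15 Å for N7-C8 came out 0.09 Å too long, which counts as a hit. In the ring I find N7-C8 at 1.38 Å at the product end of the path.

Which orbital pair lies closer? The gap from the HOMO of partner A to the LUMO of partner B at B3LYP-D3(BJ)/def2-SVP, 9.4 eV, is larger than the gap from the HOMO of partner B to the LUMO of partner A at B3LYP-D3(BJ)/def2-SVP, 6.8 eV.

I need one definition for what comes next: by bond order is meant the Wiberg bond order in the IAO basis, by charge the IAO charge, at B3LYP-D3(BJ)/def2-SVP.

Does charge move between the partners? Partner B has given up 0.10 e of charge at the transition state, and partner A has taken up 0.10 e of charge at the transition state. I check the terminal carbon. It carries -0.23 e on C4 at the reactant end of the path, and then -0.15 e on C4 at the transition state.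

How far have the new bonds come? The saddle point has an O6-C4 bond order of 0.30 and an N7-C8 bond order of 0.36. O6-C4 stands at 25% of its change in bond order, and N7-C8 stands at 29% of its change in bond order. The two forming bonds have made 27% of their change in bond order on average. The blind forecast that the transition state would be central does not hold: this is an early transition state.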